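`O=[C:3]=[C:7](Cl)Cl.CCC(=O)C(C)(C)[C:2]#[CH:6]>>CCC(=O)C(C)(C)[C:2]1=[CH:6][C:7](Cl)(Cl)[C:3]1=O`

`O=[C:3]=[C:7](Cl)Cl.CC(C)(c1ccoc1)[C:2]#[CH:6]>>CC(C)(c1ccoc1)[C:2]1=[CH:6][C:7](Cl)(Cl)[C:3]1=O`

One class holds both reactions shown: taken from left to right as drawn, either one is a [2+2] cycloaddition of a ketene with an alkyne to a cyclobutenone.

The single change between the two structures is one group: a propanoyl group in the propanoyl member, a 3-furyl group in the 3-furyl member. The left-hand side of each reaction holds two molecules, the same ketene and an alkyne. In the ketene, C3 carries the oxygen and is double-bonded to C7, and C7 bears two chlorine atoms. In the alkyne, C2 and C6 share the triple bond, C6 is the terminal carbon with its hydrogen, and C2 is bonded to an unlabelled carbon with two methyl groups. The right-hand side of each reaction is one molecule, a cyclobutenone with a four-membered ring. Two bonds form, C7-C6 and C3-C2, and these close the ring, whose atoms run C2, C6, C7, C3. No bond is gone outright: C7-C3, double on the left-hand side, is single on the right-hand side, and C2-C6, triple on the left-hand side, is double on the right-hand side. On each side the changed group is bonded to the unlabelled carbon that carries the two methyl groups, and that carbon lies between the group and C2, so the group sits further off from the atoms whose bonds change. In the propanoyl member the link to that carbon runs through the group's carbonyl carbon. In the 3-furyl member it runs through a carbon of a five-membered ring that contains one oxygen.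

The same structures, optimised at B3LYP-D3(BJ)/def2-SVP, are used for both kinds of energy, and the harmonic frequencies come from that level; both reaction energies are defined alike: the difference between the separate, relaxed molecules of the two sides, with the left-hand side subtracted; the four reaction energies are computed at B3LYP-D3(BJ)/def2-SVP for the gas phase; reaction energies are ranked with their signs, the more negative being the lower, and not ranked at 1.0 kcal/mol or less apart; a molecule's zero-point-corrected energy takes in, beside the electronic energy, the energy that its harmonic vibrations keep at absolute zero. The reaction energies in electronic energy are -58.8 kcal/mol (the propanoyl member) and -60.5 kcal/mol (the 3-furyl member), so that the 3-furyl member lies 1.7 kcal/mol lower. In the zero-point-corrected energy the propanoyl member shows a reaction energy of -55.5 kcal/mol, the 3-furyl member one of -56.9 kcal/mol; the 3-furyl member's reaction energy is the lower of the two, by 1.4 kcal/mol. The difference, the 3-furyl member's reaction energy less the propanoyl member's, is what a formal exchange would cost or give: the 3-furyl member's reaction forwards together with the propanoyl member's backwards. The step from electronic energy to the zero-point-corrected energy changes the reaction energy of the propanoyl member by +3.3 kcal/mol and that of the 3-furyl member by +3.6 kcal/mol; with its sign, the difference is -1.7 kcal/mol before and -1.4 kcal/mol after the change, 0.3 kcal/mol apart. From 74 reactions of this class 83 pairs were formed and counted: this change of the kind of energy shifts a reaction energy by 4.0 kcal/mol and the difference within a pair by 0.2 kcal/mol, median sizes; in eight pairs out of ten the difference changes by at most 0.4 kcal/mol; ranking is possible in electronic energy for 77 pairs: in the zero-point-corrected energy the ranking comes out the same in 74, opposite in none, too close to call in 3; the pairs counted for the class include this pair. If a pair is a new one of this class, take the difference in the zero-point-corrected energy to be its value in electronic energy: within 0.4 kcal/mol of that value eight times out of ten; the ranking is kept in 74 of 77 ranked pairs; single reaction energies are shifted at least twice as much, 4.0 kcal/mol against 0.2 kcal/mol in the median; the accuracy of the harmonic treatment is not what these counts test. In this pair the difference changes by 0.3 kcal/mol, within the rule's 0.4 kcal/mol; and the 3-furyl member keeps the lower reaction energy from electronic energy to the zero-point-corrected energy.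

How often such an estimate holds was counted on some computed cases of the class; for further cases it may hold less often.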